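In the substrate `COc1ccc(Nc2nc(-c3ccccc3)[c:5]([CH2:8]c3ccccc3OC)s2)cc1`, the methylene carbon C8 bears H8 and joins two rings: the thiazole ring, through C5, and a benzene ring with a methoxy group ortho to C8. C5 is bonded to the ring sulfur, and the ring carbon on its other side carries a phenyl group. At the thiazole carbon between sulfur and nitrogen stands an amine nitrogen with a para-methoxyphenyl group. In the phthalimide oxyl `O=C1c2ccccc2C(=O)[N:7]1[O:9]`, the radical oxygen O9 sits on N7, and N7 is flanked by the two carbonyl groups of the imide ring. The products are `COc1ccc(Nc2nc(-c3ccccc3)[c:5]([CH:8]c3ccccc3OC)s2)cc1` and `O=C1c2ccccc2C(=O)[N:7]1[OH:9]`. In them C8 carries one hydrogen and the unpaired electron, and O9 carries the former H8. C8-H8 breaks and H8-O9 forms. The drawing shows a hydrogen atom transfer to the phthalimide N-oxyl radical.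

The forecaster had the structures, the bonds that change, the method and what was asked, and no number. The forecaster reasoned that C8-H8 should be unusually weak, with the resulting radical spread into both rings. The forecaster expected the amine-bearing thiazole to stabilise this radical particularly well. It reasoned that the oxygen-hydrogen bond of the hydroxy imide should be comparatively strong. Polar effects should help the transition state, with partial charge flowing from the substrate to O9. The forecaster expected the two partners to give up some attraction when O9 comes up to C8, and it reasoned that this should add to the barrier. It also expected a further cost from the ortho substituent and the phenyl group. The forecaster pictured H8 close to the centre between C8 and O9 at the transition state, with both bonds stretched to like lengths.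

The transition state shows lengths of 1.33 Å for H8-O9 and 1.25 Å for C8-H8 in the transition state. The guess of 1.28 Å for H8-O9 was 0.05 Å too short. The guess of 1.26 Å for C8-H8 was 0.01 Å too long. For comparison, the reactant side has a C8-H8 distance of 1.09 Å at the path's start, and the product side has H8-O9 measuring 0.98 Å at the path's end. Beside the reacting atoms, the optimised structures have a C5-C8 length of 1.51 Å at the start of the path, C5-C8 at 1.47 Å at the saddle point and C5-C8 at 1.39 Å at the product end of the path. On the oxyl side, the same three structures have N7-O9 at 1.25 Å at the start of the path, N7-O9 at 1.31 Å at the saddle and N7-O9 at 1.37 Å at the end of the path.

How high is the barrier, and where does the step end? Counting starts at the complex of the two partners, in gas-phase electronic energy. The neural network potential OrbMol v2 supplied both geometries and energies. The potential was built to copy ωB97M-V with def2-TZVPD. The electronic energies were corrected by a small network taught on similar steps at the potential's target DFT level. The calculation shows an activation barrier of 20.3 kcal/mol. The blind forecast of 11.0 kcal/mol for the barrier lay 9.3 kcal/mol too low. The step closes with a -9.3 kcal/mol reaction energy, between the two end minima, where the products lie together as one complex. Just one starting conformer and arrangement of the partners was followed. Electronic energies hold no zero-point energy, while a hydrogen moves in this step. The drawing leaves out a hydrogen bond from the former H8 to a bridging oxygen (three bonds from C8), present at the end.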